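What does the reaction `COC(=O)[C:3]#[N+:4][N-:7]C.C[C:2]#[CH:9]>>COC(=O)[c:3]1[n:4][n:7](C)[c:2](C)[cH:9]1` do to its reacting atoms, and what stands on each of them? As drawn, from left to right, this step is a 1,3-dipolar cycloaddition of a nitrile imine to an alkyne.

The methyl ester group stands directly on C3 of the nitrile imine. C3 has no other substituent, and a triple bond joins it to N4. N4 carries the formal positive charge and holds nothing beyond C3 and N7. N7 carries the formal negative charge, bears a methyl group and is joined to N4 by a single bond. The open chain of C3, N4 and N7 thus has the ester group at one end and the methyl group at the other. The alkyne is propyne: C2 bears a methyl group, C9 bears one hydrogen, and a triple bond joins these two carbons. Each end of the chain meets one end of the alkyne. As drawn, C3 pairs with C9, the carbon that bears the hydrogen, and N7 pairs with C2, the carbon that bears the methyl group. Two bonds form: C3-C9 joins two carbons, and N7-C2 joins nitrogen to carbon. C3-N4, triple as drawn, drops to a ring bond of the product, and so does C9-C2. The product holds a new five-membered ring, a pyrazole, made of C3, N4, N7, C2 and C9: C3 bears the ester group, N4 has no substituent, N7 and C2 bear one methyl group each, and C9 bears its hydrogen. The formal charges of the nitrile imine are gone.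

In this class two molecules meet at the saddle point; level, geometries and harmonic frequencies: B3LYP-D3(BJ)/def2-SVP, gas phase; both barriers count from the separated molecules. Vibrations keep half a quantum each even at absolute zero: the zero-point energy; its change on the way to the saddle point goes into the barrier. A correction of +0.7 kcal/mol leads from 3.7 kcal/mol in electronic energy to 4.4 kcal/mol with zero-point energy. Four in five of 108 counted reactions of the class show a correction from +0.5 kcal/mol to +1.1 kcal/mol, median +0.8 kcal/mol. A margin of 0.3 kcal/mol around the electronic barrier plus 0.8 kcal/mol took in at least four in five of these reactions: keep it for a further reaction. 3.7 kcal/mol plus 0.8 kcal/mol makes 4.5 kcal/mol; computed: 4.4 kcal/mol; the gap, 0.1 kcal/mol, lies inside the margin.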